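As drawn in `[H]/N=[CH:2]\C.C[N:6](O)[C:8](=O)O>>[H]/N=[C:2](\C)[N:6](C)O.O=[CH:8]O`, a methyl group and the hydrogen H2 sit on C2, the carbon of an imine double bond, and a methyl group and a hydroxyl group sit on N6, the nitrogen attached to C8. The class of this step gathers steps that start from two molecules, drawn from a public data set and recomputed alike, in each of which, as here, a carbon-hydrogen bond forms, a carbon-nitrogen bond forms, a carbon-hydrogen bond breaks and a carbon-nitrogen bond breaks. For the class it counts which bonds change and which of them share an atom, nothing else in the molecules; no member has more than 9 non-hydrogen atoms. The molecule holding C2, `[H]/N=[CH:2]\C`, is the imine of acetaldehyde, with one hydrogen on its nitrogen. The molecule holding N6 and C8, `C[N:6](O)[C:8](=O)O`, is a carbamic acid: C8 bears a carbonyl oxygen and a hydroxyl group beside N6. Both molecules are neutral and open-chained as drawn. C2 and C8 each carry a double bond to a heteroatom, nitrogen at C2 and oxygen at C8. C2-H2 breaks and N6-C8 breaks, while C8-H2 forms and N6-C2 forms, all four in the same step. At the saddle point the reacting atoms C2, H2, C8 and N6 form a ring of four atoms. The products are the amidine `[H]/N=[C:2](\C)[N:6](C)O`, whose C2 is now bonded to two nitrogens, and formic acid `O=[CH:8]O`, whose C8 now bears the former H2. Barriers from the separated molecules, in electronic energy, in the gas phase, on geometries optimised at B3LYP-D3(BJ)/def2-SVP. 68.4 kcal/mol at B3LYP-D3(BJ)/def2-SVP, 73.4 kcal/mol at ωB97M-V/def2-TZVP: this step's barrier moves by +5.0 kcal/mol between the two. For that change the class's median is +6.6 kcal/mol over 60 steps computed alike; eight of ten lie between +4.9 kcal/mol and +11.8 kcal/mol; this step lies inside that span. What carries over to a next step computed alike is the barrier at B3LYP-D3(BJ)/def2-SVP plus the class's median, with an allowance of 5.2 kcal/mol, as an estimate of the barrier at ωB97M-V/def2-TZVP: in the class itself that held for eight of ten or more of the steps. With nothing added this step's barriers at B3LYP-D3(BJ)/def2-SVP and at ωB97M-V/def2-TZVP lie 5.0 kcal/mol apart; the class's median added gives a sum of 75.0 kcal/mol, 1.6 kcal/mol away: within the allowance. This step is itself among the 60 steps counted.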